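`C1CC1[c:11]1[n:2][n:5][cH:1][n:8][n:7]1.[CH:10]#[CH:9]>>C1CC1[C@@:11]12[N:2]=[N:5][C@@H:1]([N:8]=[N:7]1)[CH:10]=[CH:9]2`

`C1COC([c:11]2[n:2][n:5][cH:1][n:8][n:7]2)O1.[CH:10]#[CH:9]>>C1COC([C@:11]23[N:2]=[N:5][C@H:1]([N:8]=[N:7]2)[CH:10]=[CH:9]3)O1`

Each of the two reactions drawn here, read from left to right, is a Diels-Alder reaction of an azine with an alkyne.

The single change sits on C11: the cyclopropyl member carries a cyclopropyl group there, a three-membered carbon ring, and the 1,3-dioxolan-2-yl member carries a 1,3-dioxolan-2-yl group, a five-membered ring with two oxygens, joined through the carbon between those oxygens. Each azine is a tetrazine, a six-membered ring of four nitrogens and two carbons. Going round the ring, the atoms run C1, N5, N2, C11, N7, N8, and C1 carries a hydrogen. The partner in both members is acetylene, with C9 and C10 joined by a triple bond. Two bonds form, the same in both members: C1-C10 and C11-C9. Each ring carbon thus takes one end of the alkyne, and the changed group stands directly on C11, an atom that gains a bond. No bond breaks as drawn. C1-N5, C1-N8, N2-C11 and N7-C11 drop to single bonds, N5-N2 and N8-N7 rise to double bonds, and C10-C9 drops to a double bond. Each product is a bicycle with C1 and C11 as bridgeheads, linked by three two-atom bridges: N2 and N5, N7 and N8, C9 and C10.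

All barriers here come from one level, B3LYP-D3(BJ)/def2-SVP, in the gas phase; either member's barrier starts from the separated molecules; one set of geometries, from B3LYP-D3(BJ)/def2-SVP, serves both kinds of energy, and the harmonic frequencies come from there too; which barrier is the lower is said only for gaps over 1.0 kcal/mol; the free energies are for 298.15 K, each molecule taken as an ideal gas at 1 atm; at the saddle point the two molecules move as one: of two molecules' translation and rotation only one molecule's is left, and the free energy counts that loss where the electronic energy does not.

For the cyclopropyl member the barrier in electronic energy is 14.8 kcal/mol, for the 1,3-dioxolan-2-yl member it is 10.7 kcal/mol, a gap of 4.1 kcal/mol with the 1,3-dioxolan-2-yl member as the lower.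

In free energy one finds a barrier of 26.8 kcal/mol for the cyclopropyl member and of 23.5 kcal/mol for the 1,3-dioxolan-2-yl member, a gap of 3.3 kcal/mol with the 1,3-dioxolan-2-yl member as the lower.

Between electronic energy and free energy the two barriers move by +12.0 kcal/mol (the cyclopropyl member) and +12.8 kcal/mol (the 1,3-dioxolan-2-yl member); with its sign, as the 1,3-dioxolan-2-yl member's barrier less the cyclopropyl member's, the gap reads -4.1 kcal/mol and then -3.3 kcal/mol: a move of 0.8 kcal/mol.

Across 50 counted pairs of 50 reactions in this class, the sizes of the moves have these medians: 13.6 kcal/mol for a barrier, 1.3 kcal/mol for a gap; for eight of ten gaps the move is 1.7 kcal/mol or less; counted over the 22 pairs whose gap is called in electronic energy: the same order in free energy in 13, the other order in none, too close to call in 9; this pair is one of those counted.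

For a further pair of this class, carry the gap over from electronic energy to free energy unchanged and allow 1.7 kcal/mol, which covers eight cases of ten; a barrier by itself moves by 13.6 kcal/mol in the median, at least twice as far as a gap (1.3 kcal/mol); these numbers leave aside how near the harmonic treatment comes to the truth.

Worked on this pair: a move of 0.8 kcal/mol, within the allowance of 1.7 kcal/mol; the order of the two holds, with the 1,3-dioxolan-2-yl member the lower in electronic energy as in free energy.

How often such an estimate holds was counted on some computed cases of the class; for further cases it may hold less often.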